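`FC(F)[C:4]#[N+:2][S-:8].COC(=O)O[CH:7]=[C:3](C)C>>COC(=O)O[C@@H:7]1[C:4](C(F)F)=[N:2][S:8][C:3]1(C)C`

`[CH:4]#[N+:2][S-:8].COC(=O)O[CH:7]=[C:3](C)C>>COC(=O)O[C@@H:7]1[CH:4]=[N:2][S:8][C:3]1(C)C`

As drawn, from left to right, either reaction is a 1,3-dipolar cycloaddition of a nitrile sulfide to an alkene.

One position separates the two structures: C4 bears a difluoromethyl group in the difluoromethyl member and a hydrogen atom in the hydrogen member. Everything else drawn is shared. C4 gains a bond in the reaction, so the varied group stands directly on a reacting atom.

In each member the dipole is a chain of three atoms, C4, N2 and S8, with C4 triple-bonded to N2, a formal positive charge on N2 and a formal negative charge on S8. The partner is the same alkene in both reactions: C7 carries a hydrogen atom and the oxygen of a methyl carbonate group, C3 carries two methyl groups, and a double bond joins C7 to C3.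

Two bonds form, in both members alike: C4-C7 and S8-C3. No bond is drawn as breaking. C7-C3 drops to a single bond, and C4-N2, triple in the dipole, is drawn double in the product.

Each product holds a five-membered ring of three carbon atoms, one nitrogen atom and one sulfur atom, and carries no formal charges. Read round the ring, the sequence is C7, C4, N2, S8, C3. C7 keeps the methyl carbonate group and is drawn as a stereocentre, C3 keeps both methyl groups, and C4 keeps the varied group.

One set of geometries, from B3LYP-D3(BJ)/def2-SVP, serves both levels; the numbers compared are electronic energies in the gas phase; the zero of both barriers is the separated molecules; which barrier is the lower is said only for gaps over 1.0 kcal/mol.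

The barriers at B3LYP-D3(BJ)/def2-SVP are 3.1 kcal/mol for the difluoromethyl member and 6.6 kcal/mol for the hydrogen member; the gap is 3.5 kcal/mol, and the lower barrier is the difluoromethyl member's.

At B3LYP-D3(BJ)/def2-TZVP one finds a barrier of 7.7 kcal/mol for the difluoromethyl member and of 9.4 kcal/mol for the hydrogen member; the gap is 1.7 kcal/mol, and the lower barrier is the difluoromethyl member's.

Set against B3LYP-D3(BJ)/def2-SVP, B3LYP-D3(BJ)/def2-TZVP moves the difluoromethyl member's barrier by +4.6 kcal/mol and the hydrogen member's by +2.8 kcal/mol: the gap (the hydrogen member's barrier less the difluoromethyl member's) goes from +3.5 kcal/mol to +1.7 kcal/mol and so moves by 1.8 kcal/mol.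

Across 529 counted pairs of 374 reactions in this class, a single barrier moves by a median of 2.7 kcal/mol, the gap of a pair by a median of 0.3 kcal/mol, signs left aside; eight of ten gaps stay within 0.8 kcal/mol; the order that is called at B3LYP-D3(BJ)/def2-SVP, in 285 pairs, stands at B3LYP-D3(BJ)/def2-TZVP in 255, is turned round in none and is too close to call in 30; the class's count takes in this pair too.

Where a further pair of the class comes in, the gap at B3LYP-D3(BJ)/def2-TZVP is usually found within 0.8 kcal/mol of the gap at B3LYP-D3(BJ)/def2-SVP; the barriers themselves move at least twice as far: 2.7 kcal/mol in the median against 0.3 kcal/mol; the 0.8 kcal/mol comes from the spread of the gaps' moves and says nothing of the error of either level.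

For this pair the gap's move is 1.8 kcal/mol: beyond the 0.8 kcal/mol that covers eight cases of ten; the difluoromethyl member has the lower barrier at B3LYP-D3(BJ)/def2-SVP and at B3LYP-D3(BJ)/def2-TZVP alike: the order holds.

How often such an estimate holds was counted on some computed cases of the class; for further cases it may hold less often.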